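`O=[N+]([O-])c1ccc([C:7]#[CH:8])cc1.C[B:9](Cl)[Cl:3]`

Start with what sits on the reacting atoms. One partner is a terminal alkyne: C8 carries its hydrogen, and C7 carries a benzene ring with a nitro group para to the alkyne. The other partner is a boron compound: B9 bears a methyl group and two chlorines, and one of those chlorines is labelled Cl3. As a reaction on the page, that gives `O=[N+]([O-])c1ccc([C:7]#[CH:8])cc1.C[B:9](Cl)[Cl:3]>>C[B:9](Cl)/[CH:8]=[C:7](/c1ccc([N+](=O)[O-])cc1)[Cl:3]`. The step drawn here, read from left to right, is a haloboration of an alkyne, boron and the halogen adding to one side over four centres.

Reading the two sides against each other, two bonds form, C8-B9 and C7-Cl3, and one breaks, B9-Cl3. C8-C7 is drawn triple on the left and double on the right. In the product, boron still holds its methyl group and one chlorine, C8 still holds its hydrogen, and C7 still holds the ring.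

What does it cost to bring these two partners to the saddle point? Where does the product side lie against the start? And how far do those two numbers differ from level to level?

The saddle point and the minima on both sides were optimised at B3LYP-D3(BJ)/def2-SVP, and every other level here is a single point on those structures. Unless something else is named, an energy here is an electronic energy at B3LYP-D3(BJ)/def2-SVP in the gas phase and a barrier is counted from the separated molecules. The calculation puts the step at a barrier of 12.7 kcal/mol at B3LYP-D3(BJ)/def2-SVP in the gas phase, in electronic energy, above the separated molecules. For the two sides, the geometry's own level has a reaction energy of -18.8 kcal/mol at B3LYP-D3(BJ)/def2-SVP in the gas phase, in electronic energy, between the separate, relaxed molecules of the two sides.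

Now change the basis set and keep the rest of the recipe. This level yields a barrier of 10.9 kcal/mol at B3LYP-D3(BJ)/6-31G(d)//B3LYP-D3(BJ)/def2-SVP in the gas phase, in electronic energy, above the separated molecules. Beside it stands a reaction energy of -19.9 kcal/mol at B3LYP-D3(BJ)/6-31G(d)//B3LYP-D3(BJ)/def2-SVP in the gas phase, in electronic energy, between the separate, relaxed molecules of the two sides. Set against B3LYP-D3(BJ)/def2-SVP, B3LYP-D3(BJ)/6-31G(d)//B3LYP-D3(BJ)/def2-SVP lowers the barrier, counted from the separated molecules, by 1.8 kcal/mol; both barriers are in electronic energy in the gas phase.

Staying with that basis set, the step comes out with a barrier of 18.0 kcal/mol at B3LYP/6-31G(d)//B3LYP-D3(BJ)/def2-SVP in the gas phase, in electronic energy, above the separated molecules. The two sides are then separated by a reaction energy of -13.2 kcal/mol at B3LYP/6-31G(d)//B3LYP-D3(BJ)/def2-SVP in the gas phase, in electronic energy, between the separate, relaxed molecules of the two sides. Set against B3LYP-D3(BJ)/def2-SVP, B3LYP/6-31G(d)//B3LYP-D3(BJ)/def2-SVP raises the barrier, counted from the separated molecules, by 5.3 kcal/mol; both barriers are in electronic energy in the gas phase.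

Back on the basis set of the geometry, the remaining level has a barrier of 15.9 kcal/mol at ωB97X-D/def2-SVP//B3LYP-D3(BJ)/def2-SVP in the gas phase, in electronic energy, above the separated molecules. For the two sides, it has a reaction energy of -18.2 kcal/mol at ωB97X-D/def2-SVP//B3LYP-D3(BJ)/def2-SVP in the gas phase, in electronic energy, between the separate, relaxed molecules of the two sides. Set against B3LYP-D3(BJ)/def2-SVP, ωB97X-D/def2-SVP//B3LYP-D3(BJ)/def2-SVP raises the barrier, counted from the separated molecules, by 3.2 kcal/mol; both barriers are in electronic energy in the gas phase.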